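Start with the drawing. `C[N+:1](=[CH2:7])[N-:2]C(=O)C(F)(F)F` has a methyl group on N1, the methylene end C7 double-bonded to N1, and a trifluoroacetyl group on N2. N1 carries the formal positive charge and N2 the formal negative one. The other molecule, `Fc1cccc([C:4]#[CH:9])c1`, is a terminal alkyne: C9 holds a hydrogen, and C4 holds the ring, which bears a fluorine meta to the alkyne. Note to self: C4 is the carbon with the ring on both paths, and only the pairing changes.

C7 and N2 are the two ends that can bond to the alkyne, and the alkyne offers two carbons, which gives a fork. One path forms C7-C9 and N2-C4 and leads to `C[N:1]1[CH2:7][CH:9]=[C:4](c2cccc(F)c2)[N:2]1C(=O)C(F)(F)F`; this is the substituted carbon at nitrogen path. The other forms C7-C4 and N2-C9 and leads to `C[N:1]1[CH2:7][C:4](c2cccc(F)c2)=[CH:9][N:2]1C(=O)C(F)(F)F`; this is the substituted carbon at carbon path. On each, C7-N1 drops to a single bond, and the triple bond between C4 and C9 is drawn double in the product. Both products hold a five-membered ring with the two nitrogens adjacent.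

From the structures alone, the forecaster reasoned that the trifluoroacetyl group would pull the negative charge of N2 into the carbonyl. It reasoned that the dipole would then be the electron-poor partner, with its empty orbital concentrated on C7. The forecaster thought that the alkyne would be the electron-rich partner, with the larger lobe of its occupied orbital on C9. C9 should then attack C7 and C4 should develop benzylic stabilization, which would leave C4 to close onto N2. The forecaster judged that this electronic match would outweigh having the ring beside the trifluoroacetyl group. The forecaster expected that the path forming C7-C9 and N2-C4 would have the lower barrier, and it guessed a gap in that path's favour.

Now the energies. Here the level is ωB97M-V/def2-TZVP//B3LYP-D3(BJ)/def2-SVP in the gas phase, energies are told in electronic energy and a barrier is measured from the separated molecules, save where something else is named. The blind forecast that the substituted carbon at nitrogen path would have the lower barrier does not hold: the barrier in electronic energy above the separated molecules at ωB97M-V/def2-TZVP//B3LYP-D3(BJ)/def2-SVP in the gas phase on the substituted carbon at nitrogen path, 12.3 kcal/mol, is higher than that on the substituted carbon at carbon path, 11.1 kcal/mol. On the size of the gap, the blind forecast of 3.0 kcal/mol for the gap by which the substituted carbon at nitrogen path would lie below the other, both barriers taken in electronic energy above the separated molecules at ωB97M-V/def2-TZVP//B3LYP-D3(BJ)/def2-SVP in the gas phase, came out 4.2 kcal/mol too large.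

Taking the two paths at ωB97M-V/def2-TZVP, the substituted carbon at carbon path is favoured over the substituted carbon at nitrogen path, of the paths computed. The barrier in electronic energy above the separated molecules at ωB97M-V/def2-TZVP//B3LYP-D3(BJ)/def2-SVP in the gas phase of the substituted carbon at nitrogen path lies 1.2 kcal/mol above that of the substituted carbon at carbon path. This ranking belongs to its level: only a minority of the levels tried name the same winner. Look also at the level of the geometries, where the barrier in electronic energy above the separated molecules at B3LYP-D3(BJ)/def2-SVP in the gas phase on the substituted carbon at carbon path, 7.1 kcal/mol, is higher than that on the substituted carbon at nitrogen path, 4.7 kcal/mol. For the products, the reaction energy in electronic energy between the separate, relaxed molecules of the two sides at ωB97M-V/def2-TZVP//B3LYP-D3(BJ)/def2-SVP in the gas phase on the substituted carbon at carbon path, -58.8 kcal/mol, and that on the substituted carbon at nitrogen path, -58.5 kcal/mol, are about the same.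

Next, the saddle points, with two things to ask of each: how far apart the forming pairs stand, and where the charge sits. The charges are IAO charges and the bond orders are of Wiberg's kind, in the IAO basis, at B3LYP-D3(BJ)/def2-SVP. The substituted carbon at nitrogen path has C7-C9 at 2.08 Å and N2-C4 at 2.69 Å at the transition state of the substituted carbon at nitrogen path. At the transition state of the substituted carbon at nitrogen path, C7-C9 is further along than N2-C4. On the rival path, the optimised structure has C7-C4 at 2.17 Å and N2-C9 at 2.26 Å at the transition state of the substituted carbon at carbon path. Across the pair, the transition state is early in both paths.

Charges, atom by atom. On the alkyne carbons, the substituted carbon at nitrogen path shows -0.24 e on C9 at the transition state of the substituted carbon at nitrogen path and 0.04 e on C4. The substituted carbon at carbon path shows -0.17 e on C9 at the transition state of the substituted carbon at carbon path and -0.07 e on C4. The methylene carbon carries -0.12 e on C7 at the transition state of the substituted carbon at nitrogen path on one path and -0.14 e on C7 at the transition state of the substituted carbon at carbon path on the other. At the acylated nitrogen, the charge on N2 at the transition state of the substituted carbon at nitrogen path, -0.35 e, is more negative than that at the transition state of the substituted carbon at carbon path, -0.30 e. Does the charge on N2 at the transition state go along with the barrier? In this pair the lower barrier in electronic energy above the separated molecules at ωB97M-V/def2-TZVP//B3LYP-D3(BJ)/def2-SVP in the gas phase goes with the less negative charge on N2 at the transition state.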